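Which bonds have to be made and which broken in `O[C:9](O)=[CH2:1].N#C[CH2:5][CH3:3]>>N#C[CH:5]=[CH2:3].O[CH:9](O)[CH3:1]`? The steps of its class are taken from two public data sets and computed anew: those in which the same pattern of bonds between the same elements forms, breaks and changes in order.

Two bonds form, C9-H5 and C1-H3, and two break, H5-C5 and H3-C3. Two other bonds change in order: C5-C3 rises to a double bond, and C9-C1 drops to a single bond.

Which molecule takes up the hydrogens? It is `[CH2:1]=[C:9](O)O`, an alkene of two carbons. C9 bears two hydroxyl groups and is joined by the double bond to C1, a methylene end. H5 is the hydrogen that C9 receives, and H3 is the one that C1 receives.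

Which molecule gives them up? It is propanenitrile, `[CH3:3][CH2:5]C#N`. The cyano group stands on C5, which also bears H5 and one other hydrogen and is joined to C3. C3 is a methyl carbon, with H3 and two other hydrogens. The two hydrogens that leave therefore stand on neighbouring carbons, H5 on C5 and H3 on C3.

What of the groups at the reacting atoms? The bonds to the two hydroxyl groups and to the cyano group are the same on both sides of the arrow.

What shape do the reacting atoms take at the saddle point? They form a ring of six atoms: C9, H5, C5, C3, H3 and C1.

What is new in the products? Acrylonitrile, `[CH2:3]=[CH:5]C#N`, has the double bond C5-C3, with the cyano group and one hydrogen on C5 and two hydrogens on C3. The geminal diol `[CH3:1][CH:9](O)O` has a hydrogen on C9 beside the two hydroxyl groups, and C1 is now a methyl carbon.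

Gas phase, electronic energies, barriers from the separated molecules; the geometries come from B3LYP-D3(BJ)/def2-SVP. Between M06-2X/def2-TZVP and ωB97M-V/def2-TZVP this step's barrier moves by +0.4 kcal/mol: from 58.8 kcal/mol to 59.2 kcal/mol. The 71 steps of its class computed alike show +0.4 kcal/mol in the median for that change, eight of ten between -0.2 kcal/mol and +1.1 kcal/mol: this step lies inside that span. Between M06-2X/def2-TZVP and ωB97M-V/def2-TZVP the class's median move is small, +0.4 kcal/mol: on a next step of this class computed alike it is the allowance that counts: 0.7 kcal/mol around the barrier at M06-2X/def2-TZVP with the median added, as in eight of ten or more of these steps. For this step the sum is 59.2 kcal/mol and the barrier at ωB97M-V/def2-TZVP 59.2 kcal/mol: 0.0 kcal/mol apart, within the allowance; taken as it is, the barrier at M06-2X/def2-TZVP misses that at ωB97M-V/def2-TZVP by 0.4 kcal/mol; this step is one of the 71 steps counted.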